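The ring in which the bonds change, six atoms at the saddle point, is marked by the labels of this reaction: `CC[C:3]1=[CH:9][CH:1]=[CH:8]C1.N#C[C:2]#[C:5]C#N>>CC[C@@:3]12C[C@@H:8]([CH:1]=[CH:9]1)[C:5](C#N)=[C:2]2C#N`. As drawn, from left to right, this step is a Diels-Alder reaction with an alkyne as the dienophile. Four of its atoms, C3, C9, C1 and C8, belong to the left-hand molecule, `CC[C:3]1=[CH:9][CH:1]=[CH:8]C1`, and the other two, C2 and C5, belong to the right-hand one, `N#C[C:2]#[C:5]C#N`. The first is an ethyl-substituted cyclopentadiene: its five-membered ring holds C3, C9, C1, C8 and one unlabelled methylene carbon that links C8 back to C3. C3 bears the ethyl group and no hydrogen, while C9, C1 and C8 bear one hydrogen each. As drawn, C3-C9 and C1-C8 are the double bonds of the diene, and C9-C1 is the single bond between them. The ends of the diene are C3 and C8, and they differ: one carries the ethyl group, the other a hydrogen. The second molecule is dicyanoacetylene: C2 and C5 share the triple bond, and each carries one cyano group, so the alkyne is the same at both ends. Two bonds form, C3-C2 and C8-C5. C9-C1 rises to a double bond. C3-C9 drops to a single bond, and so does C1-C8. C2-C5, a triple bond on the left of the arrow, is a double bond on the right. No bond breaks. The product, `CC[C@:3]12[CH:9]=[CH:1][C@H:8](C1)[C:5](C#N)=[C:2]2C#N`, is new in its bridged skeleton, that of a norbornadiene: the methylene carbon spans the two bridgeheads, C3 with its ethyl group and C8 with its hydrogen, and both bridgeheads are stereocentres as drawn. The two alkene bridges are C9-C1 and C2-C5, the latter with a cyano group on each carbon. B3LYP-D3(BJ)/def2-SVP for energies, geometries and harmonic frequencies alike, ideal gases at 298.15 K and 1 atm each; in this class two molecules meet at the saddle point, and barriers count from the separated molecules. From electronic to Gibbs free energy a barrier adds three changes: zero-point energy, thermal enthalpy, and entropy times minus the temperature. In electronic energy 4.3 kcal/mol, in free energy 16.5 kcal/mol: this reaction's correction comes to +12.2 kcal/mol. Two molecules become one unit at the saddle point, so free motion turns into vibration: the entropy term alone comes to +11.5 kcal/mol. In the 78 reactions counted for this class the median correction is +12.2 kcal/mol, four in five from +11.3 kcal/mol to +12.6 kcal/mol; here it lies inside that range. Adding 12.2 kcal/mol to the electronic barrier of each of these reactions gave the one in free energy to within 0.9 kcal/mol in at least four cases in five: the margin to keep. 4.3 kcal/mol plus 12.2 kcal/mol makes 16.5 kcal/mol; computed: 16.5 kcal/mol; the gap, 0.0 kcal/mol, lies inside the margin.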